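`CO[C:8](=O)[C@@:5]1(C)[CH:7]=[CH:9][C:2](C2CC2)=[CH:3]1>>CO[C:8](=O)[C@H:3]1[C:5](C)=[CH:7][CH:9]=[C:2]1C1CC1`

`CO[C:8](=O)[C@@:5]1(C)[CH:7]=[CH:9][C:2](c2cc(F)cc(F)c2)=[CH:3]1>>CO[C:8](=O)[C@H:3]1[C:5](C)=[CH:7][CH:9]=[C:2]1c1cc(F)cc(F)c1`

Taken from left to right as drawn, the one reaction is a [1,5]-sigmatropic shift of an acyl group around a cyclopentadiene ring and so is the other.

Same in both reactions: a five-membered carbon ring with a methyl group and a methyl ester, whose carbonyl carbon is C8. Left-hand side of the cyclopropyl member and of the 3,5-difluorophenyl member: C5 is the ring's saturated carbon and carries both the methyl group and the ester, and the ring double bonds are C7-C9 and C2-C3. Right-hand side: the methyl group is still on C5, but the ester is on C3, which is now the saturated ring carbon and has a hydrogen beside C8.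

Bond changes, the same for both members: C8-C3 is the new bond, and C8-C5 is gone. In the ring, C5-C7 rises to a double bond and C2-C9 rises to a double bond. C3-C2 drops to a single bond and C9-C7 drops to a single bond.

The one changed group is the substituent on C2: a cyclopropyl ring in the cyclopropyl member, a 3,5-difluorophenyl ring in the 3,5-difluorophenyl member. It is attached to C2 on both sides, an atom whose two ring bonds both change order. On the left-hand side, C3 lies between C2 and C5, the atom holding C8. On the right-hand side, C2 is directly bonded to C3, the atom holding C8, so the group is one atom away from the ester's ring carbon.

The structures of reactants and products were optimised once, at B3LYP-D3(BJ)/def2-SVP, and both levels use them; lower means more negative or less positive, and a lower member is named only where the two differ by more than 1.0 kcal/mol; for both members the reaction energy is taken between the reactant and the product, each at its lowest located minimum, right-hand side less left-hand side; gas phase and electronic energy are common to the four reaction energies.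

The cyclopropyl member's reaction energy at B3LYP-D3(BJ)/def2-SVP amounts to -5.5 kcal/mol, the 3,5-difluorophenyl member's to -6.8 kcal/mol, so that the 3,5-difluorophenyl member lies 1.3 kcal/mol lower.

At B3LYP-D3(BJ)/def2-TZVP the cyclopropyl member shows a reaction energy of -4.7 kcal/mol, the 3,5-difluorophenyl member one of -5.9 kcal/mol; the difference comes to 1.2 kcal/mol, and the lower value belongs to the 3,5-difluorophenyl member.

The difference, the 3,5-difluorophenyl member's reaction energy less the cyclopropyl member's, is what a formal exchange would cost or give: the 3,5-difluorophenyl member's reaction forwards together with the cyclopropyl member's backwards.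

Putting B3LYP-D3(BJ)/def2-TZVP in place of B3LYP-D3(BJ)/def2-SVP shifts the cyclopropyl member's reaction energy by +0.8 kcal/mol and the 3,5-difluorophenyl member's by +0.9 kcal/mol; that takes the difference from -1.3 kcal/mol to -1.2 kcal/mol: a change of 0.1 kcal/mol.

For 155 pairs from 129 reactions of the class, a reaction energy shifts by 0.5 kcal/mol in the median, a difference by 0.2 kcal/mol (sizes only); eight in ten differences change by 0.5 kcal/mol at most; of 78 pairs with a lower member at B3LYP-D3(BJ)/def2-SVP, that member is still the lower at B3LYP-D3(BJ)/def2-TZVP in 73, the other one in none, and the call is too close in 5; that count includes this pair.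

Given a further pair from this class, the difference at B3LYP-D3(BJ)/def2-TZVP can be put equal to the one at B3LYP-D3(BJ)/def2-SVP, a rule that is off by 0.5 kcal/mol or less eight times out of ten; the lower member stays the lower in 73 of 78 pairs that can be ranked; single reaction energies are shifted at least twice as much, 0.5 kcal/mol against 0.2 kcal/mol in the median; whether either level is right in itself, these counts do not say.

For this pair the rule is off by 0.1 kcal/mol, a miss within the 0.5 kcal/mol that covers eight pairs in ten; the ranking is the same both times: the 3,5-difluorophenyl member lies lower at B3LYP-D3(BJ)/def2-SVP and at B3LYP-D3(BJ)/def2-TZVP.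

How often such an estimate holds was counted on some computed cases of the class; for further cases it may hold less often.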